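The bonds to be made and broken in `COB(OC)[C:7]1=[CH:8][C@@H:2]2[C:9](C(F)(F)F)=[CH:1][C@H:11]1[C:6](=O)[O:10]2>>O=[C:6]=[O:10].COB(OC)[c:7]1[cH:11][cH:1][c:9](C(F)(F)F)[cH:2][cH:8]1` are C11-C6 and C2-O10, and both of these break. As drawn, from left to right, this step is a retro-Diels-Alder loss of carbon dioxide from the bicyclic adduct of a 2-pyrone and an alkyne.

The reactant has two bridgehead carbons, C2 and C11, each carrying one hydrogen, and three bridges of two atoms each run between them: C8 and C7, C9 and C1, O10 and C6. The bridge of O10 and C6 is a lactone. C6 is its carbonyl carbon, bonded directly to C11 and through O10 to C2. The other two bridges hold the carbon-carbon double bonds C7-C8 and C1-C9, and with the bridgeheads they make up a six-membered carbon ring.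

The substituents stand on that ring. C7 bears the dimethoxyboryl group and is bonded to C11, the carbon end of the breaking bond C11-C6. C9 bears the trifluoromethyl group and is bonded to C2, the carbon end of the breaking bond C2-O10. C8 and C1 each carry one hydrogen; C8 stands next to C2, and C1 next to C11. Each bridgehead thus has one neighbour with a substituent and one neighbour with a hydrogen, and the lactone bridge spans the two bridgeheads.

Two molecules come out of the step. C6 and O10 end up in carbon dioxide, where O10-C6 rises to a double bond and C6 keeps its carbonyl oxygen. Between atoms that stand apart in the adduct, the drawing makes no new bond. The six ring carbons remain bonded in the same sequence and end up in a benzene ring, with the dimethoxyboryl group on C7 and the trifluoromethyl group on C9, para to each other. C11-C1, C11-C7, C9-C2 and C2-C8, drawn single in the adduct, are bonds of the benzene ring in the product. C1-C9 and C7-C8, drawn double in the adduct, are bonds of that ring as well. The two methoxy groups stay on boron, and C2 and C11 keep their hydrogens.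

How far a bond has come means the share that it has made of its change in Wiberg bond order between the path's two ends; energies are electronic, at B3LYP-D3(BJ)/def2-SVP, in the gas phase, counted from the minimum at the reactant end of the path. This step's barrier is 16.3 kcal/mol and its reaction energy -50.9 kcal/mol. The saddle point has C11-C6 at 1.77 Å (bond order 0.62) and C2-O10 at 1.91 Å (bond order 0.45). There the two breaking bonds have come 41% of their way on the mean; in its class, 372 steps computed alike, the median is 39% and eight of ten lie between 36% and 41%: this step lies at the upper edge of that span, within a point of its end. Up to a reaction energy of -53.4 kcal/mol, their median, these steps make up the more downhill half, with saddle points at a median of 39%; the other half at 39%: within a point of each other: in this class the two halves do not part; this step is of the less downhill half. Three classes computed alike, in the order of their median reaction energies, each with that median and with the median of how far the bonds have come at its saddle points: this step's class, 372 steps: -53.4 kcal/mol, 39%; a Chapman rearrangement, 144 steps: -18.8 kcal/mol, 46%; an electrocyclic ring opening of a cyclobutenone to a vinylketene, 709 steps: -1.0 kcal/mol, 59%. Of every 100 steps of this step's class 0 have the bond in C11-C6's place further along at the saddle point, 83 the one in C2-O10's place, and in 17 the two are level or no call can be made; in this step C2-O10 is the further along. Within 3 points of the median of this step's class: there lie eight of ten or more of its steps, and so much a next step of the class has to allow for.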